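I make molecules for a living, so I start with what hangs on the reacting atoms. The step as drawn is `[CH2:9]=[O+:2][O-:1].COC(C[OH:6])OC>>COC(C[O:6][CH2:9][O:2][OH:1])OC`. In the small partner `[CH2:9]=[O+:2][O-:1]`, C9 is a methylene end: it carries two hydrogens and, by a double bond, O2. O2 bears a formal positive charge and is joined to O1, which bears a formal negative charge and has nothing else on it. In the alcohol `COC(C[OH:6])OC`, O6 carries H6 and sits on a methylene carbon, and the next carbon along holds two methoxy groups and one hydrogen.

The step drawn here, read from left to right, is a gas-phase addition of the O-H bond of a single water or alcohol molecule across a carbonyl oxide.

Comparing the two sides, with `COC(C[O:6][CH2:9][O:2][OH:1])OC` on the right, C9-O6 forms, O1-H6 forms and O6-H6 breaks. C9-O2 drops to a single bond. So H6 moves from O6 over to O1, and the alcohol's oxygen ends up on C9. O1 and O2 stay joined to each other, and the two methoxy groups stay where they are.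

Two conventions come next. The level is B3LYP-D3(BJ)/def2-SVP in the gas phase and the energies are given in electronic energy, unless something else is named; a barrier is counted from the complex of the two partners. By bond order is meant the Wiberg bond order in the IAO basis, by charge the IAO charge.

Now I walk along the path from the reactant end. Start with the gap between C9 and O6 and the one between O1 and H6. At 2% of the stretch of the path in which the bonds change the electronic energy at B3LYP-D3(BJ)/def2-SVP in the gas phase is 1.8 kcal/mol above the complex of the two partners, with C9-O6 at 2.29 Å (bond order 0.15), O1-H6 at 1.81 Å (0.11), O6-H6 at 0.99 Å (0.75).

Where does the transition state lie? The transition state comes at 31% of the stretch of the path in which the bonds change. How high is the barrier? The calculation finds a barrier of 3.0 kcal/mol in electronic energy above the complex of the two partners at B3LYP-D3(BJ)/def2-SVP in the gas phase. Right beside it stands a barrier of 2.7 kcal/mol in electronic energy above the complex of the two partners at ωB97M-V/def2-TZVP//B3LYP-D3(BJ)/def2-SVP in the gas phase.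

Now look at C9-O6, O1-H6 and O6-H6 at that spot. At 31% of the stretch of the path in which the bonds change the electronic energy at B3LYP-D3(BJ)/def2-SVP in the gas phase is 3.0 kcal/mol above the complex of the two partners, with C9-O6 at 2.02 Å (bond order 0.32), O1-H6 at 1.62 Å (0.19), O6-H6 at 1.03 Å (0.67). At 31% of that stretch the path is not yet at its end: the energy there lies 47.9 kcal/mol above the minimum at the product end of the path. Next comes a -44.9 kcal/mol reaction energy in electronic energy between the minima at the two ends of the path at B3LYP-D3(BJ)/def2-SVP in the gas phase.

Do O1-H6 and O6-H6, the two bonds at H6, change together or one after the other? Along the path O1-H6 and O6-H6 change together. For these two, O1-H6 is half changed at 52% of the stretch of the path in which the bonds change, and O6-H6 is half changed at 54% of that stretch. What about the new bond between C9 and O6? C9-O6 is half changed at 49% of that stretch.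

How far have the three forming and breaking bonds come at the transition state? The three forming and breaking bonds have made 19% of their change in bond order at the transition state, on average: by that measure (under 40% early, over 60% late) it is early; where it lies on the way, in per cent of the stretch, is another measure. And how does O6-H6, the bond that breaks, stand against the two new ones there? C9-O6 is further along than O6-H6 at the transition state, and at the transition state, O1-H6 and O6-H6 are about equally far along. Along the path the bonds change in one stage.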